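`N[NH:5][CH:6]1O[CH:8]1[CH:2]=[CH2:1]`

The bonds of this step change in a ring of six reacting atoms at the saddle point, H5, N5, C6, C8, C2 and C1, and the reaction as drawn is `N[NH:5][CH:6]1O[CH:8]1[CH:2]=[CH2:1]>>N/[N:5]=[CH:6]\O/[CH:8]=[CH:2]/[CH3:1]`. The steps of one class all share one pattern of changing bonds between the same elements; in this step a carbon-hydrogen bond forms, a carbon-carbon bond breaks, a hydrogen-nitrogen bond breaks, a carbon-carbon single bond becomes a double bond, a carbon-nitrogen single bond becomes a double bond and a carbon-carbon double bond becomes a single bond; the members are steps that start from one molecule, taken from two public data sets and computed anew. Membership goes by the changing bonds and by which of them share an atom, not by what else the molecule bears; the largest member has 10 non-hydrogen atoms. The reactant is built on an epoxide, a three-membered ring of C6, C8 and one oxygen. C6 carries one hydrogen and a hydrazino group, joined through N5. N5 bears H5 and an amino group. C8 carries one hydrogen and a vinyl group, whose inner carbon is C2 and whose methylene end is C1. The C6-C8 bond is the carbon-carbon bond of the epoxide, and it breaks. The N5-H5 bond breaks, and the C1-H5 bond forms at the methylene end. C6-N5 rises to a double bond, C8-C2 rises to a double bond, and C1-C2 drops to a single bond. The product is an open chain with the oxygen as the one link between C6 and C8; C1 now bears three hydrogens, and N5 bears no hydrogen, only the amino nitrogen and its double bond to C6. Measured from the minimum at the reactant end of the path, the two barriers share one level, B3LYP-D3(BJ)/def2-SVP in the gas phase, which also gave geometries and harmonic frequencies; in this class one molecule passes through the saddle point. At absolute zero the vibrations still hold energy, the zero-point energy; its change up to the saddle point corrects the electronic barrier. A correction of -3.5 kcal/mol leads from this step's barrier of 42.8 kcal/mol in electronic energy to 39.3 kcal/mol with zero-point energy. Among 44 steps of this class the correction runs from -5.4 kcal/mol to -3.5 kcal/mol in four cases of five, with -4.6 kcal/mol as its median; the step told here lies at the upper end of that range. To estimate a further step of this class, take 4.6 kcal/mol off its electronic barrier and expect to be within 1.1 kcal/mol, as for at least four in five counted steps. The rule's answer for this step is 38.2 kcal/mol, the calculated barrier 39.3 kcal/mol; they part by 1.1 kcal/mol: inside the margin. With the geometries unchanged, a better level, ωB97M-V/def2-TZVP, gives this step an electronic barrier of 49.9 kcal/mol.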